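How high is the barrier for this step? Start with the drawing and read it slowly.

`[RhH2+:4]<-1(<-[P:6](C)(C)C)(<-[CH2:2]=[CH:3]1CN(C(C)=O)C1=NN(C(C)=O)[C@H](/C=C/c2ccco2)S1)(<-[OH]C)<-[P:1](C)(C)C>>[RhH+:4](<-[P:1](C)(C)C)(<-[P:6](C)(C)C)([C@H:3]([CH3:2])CN(C(C)=O)C1S[C@H](N(C(C)=O)N=1)/C=C/c1ccco1)<-[OH]C`

Geometries and energies were computed with a neural network potential, OrbMol v2. An arrow shows a ligand atom that lends electrons to the metal, and neighbouring carbons with arrows are held side-on as one unit. What happens here is a hydride shift from a cationic rhodium dihydride to the end carbon of a bound alkene. Rh4 is the centre, and I count what sits on it. The ligands of Rh4 at the start include two trimethylphosphine ligands and methanol. Alongside those, Rh4 holds H4, a second hydride without a label, and the alkene through C2 and C3.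

Now the alkene's tail. C3 carries a methylene group, which leads to a nitrogen with an acetyl group. That nitrogen sits on a five-membered ring of two carbons, two nitrogens and one sulfur. A second acetyl group sits on a ring nitrogen, and the ring carbon next to sulfur bears an alkenyl chain ending in a furan. None of these atoms changes its bonds between the two sides of the drawing. The whole is a singly charged cation, taken without a counterion. This is one step of the cycle, from a complex treated as already formed.

Which atoms move? C2-H4 forms while Rh4-H4 and Rh4-C2 turn into an agostic contact. In the end drawing, C2 is a methyl group holding the former H4, C3 is an alkyl carbon on Rh4, and the second hydride stays on the metal.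

Does the alkene have to turn first? The alkene starts lined up with the bond from Rh4 to H4, so no turn is in the barrier. Does H4 leave the metal entirely? It is not drawn, but at the end H4 and C2 are still held by Rh4, an agostic contact. Were other arrangements around the metal tried? Forms with the ligands rearranged were not computed.

On to the three points, starting with the moving hydrogen. Rh4-H4 is 1.58 Å in the first minimum, 1.61 Å in the transition structure and 1.85 Å in the second minimum. C2-H4 is 1.18 Å in the second minimum. The saddle-point length of C2-H4 is left out, as the method fixes it less well. In the first minimum Rh4-C2 is 2.27 Å, at the transition state 2.24 Å, in the second minimum 2.32 Å. In the first minimum C3-C2 is 1.37 Å, at the saddle point 1.42 Å, in the second minimum 1.50 Å. At the transition state Rh4-C3 is 2.17 Å, in the second minimum 2.07 Å. For the two phosphorus atoms, Rh4-P6 is 2.38 Å in the first minimum, 2.35 Å at the saddle point and 2.25 Å in the second minimum. Rh4-P1 goes from 2.28 Å through 2.31 Å at the saddle point to 2.37 Å.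

Energies last. OrbMol v2 approximates ωB97M-V/def2-TZVPD; a small network trained at that level on like steps corrected the electronic energies. The electronic energies contain no zero-point energy, while a hydrogen moves in this step. Barriers start from the first minimum, as gas-phase electronic energy. This step has a barrier of 2.1 kcal/mol. A single initial conformer stands behind the barrier. The profile then gives 6.4 kcal/mol for the reverse step. Counted from the start, the final form is 4.3 kcal/mol lower. In one direction, forward or back, the barrier is near the error of the method.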